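Start with what sits on the reacting atoms, here in the reaction as drawn: `[cH:1]1[cH:3][n:10][n:9][cH:7][n:5]1.C[Se][CH:8]=[CH2:11]>>C[Se][C@H:8]1[C@@H:7]2[N:9]=[N:10][C@@H:3]([CH:1]=[N:5]2)[CH2:11]1`. As drawn, from left to right, this step is a Diels-Alder reaction of an azine with an alkene or allene. What are the two molecules on the left? One is a six-membered ring of three carbons and three nitrogens, with N9 and N10 as neighbours, and you can see that its reacting carbons, C3 and C7, each carry one hydrogen. The other is methyl vinyl selenide, an alkene in which C8 carries one hydrogen and a selenium atom bearing a methyl group, while C11 is a methylene end. And on the right? You find one molecule, a bicycle with C3 and C7 as bridgeheads and three bridges of two atoms each. Which bonds are new? C3-C11 forms, joining the methylene end to one ring carbon, and C7-C8 forms, joining the selenium-bearing carbon to the other. Which bonds are gone? As drawn, no pair of bonded atoms comes apart. C11-C8 drops to a single bond. In the old ring, C3-N10, N9-C7, C1-C3 and C7-N5 each drop to a single bond, while N10-N9 rises to a double bond and C1-N5 rises to a double bond. The level is B3LYP-D3(BJ)/def2-SVP in the gas phase, for geometries and harmonic frequencies too; a reaction energy here is the product side's energy less the reactant side's, taken between the separate, relaxed molecules of the two sides; the class is one in which two molecules become one; free energies are for ideal gases at 298.15 K, each species at 1 atm. A correction of +17.4 kcal/mol leads from this step's reaction energy of -14.0 kcal/mol in electronic energy to 3.4 kcal/mol in free energy. +14.3 kcal/mol is the entropy term by itself: two freely moving molecules have become one, which trades translation and rotation for vibration; zero-point energy and thermal enthalpy make up the other +3.1 kcal/mol of the correction. Taking every class together, over 22,021 computed steps in which two molecules become one, none larger than 28 non-hydrogen atoms, around a median of +18.1 kcal/mol, four in five of the corrections lie from +16.1 kcal/mol to +19.7 kcal/mol; where no class is known, add 18.1 kcal/mol to the electronic reaction energy and keep a margin of 2.0 kcal/mol. That count is mostly of cycloadditions, though, and a whole class of any kind can lie outside its margin, often at about 15 kcal/mol. The 586 steps counted for this class have their median correction at +18.7 kcal/mol, and four in five of the corrections lie between +17.4 kcal/mol and +20.2 kcal/mol; the step told here stands at the lower end of that range. On a further step of the class the estimate of the reaction energy in free energy is its electronic reaction energy plus 18.7 kcal/mol, give or take 1.5 kcal/mol, that range's farthest reach from its median; both margins are on the correction between the two kinds of energy, neither on the level's own error. On this step the coarser rule gives 4.1 kcal/mol against 3.4 kcal/mol computed: 0.7 kcal/mol apart, inside the coarser rule's margin of 2.0 kcal/mol. By the class's median, -14.0 kcal/mol plus 18.7 kcal/mol, the estimate for this step is 4.7 kcal/mol: a gap of 1.3 kcal/mol to the computed 3.4 kcal/mol, inside the class's margin of 1.5 kcal/mol; of the two the rule by the count of molecules lands nearer. On the same geometries the more reliable ωB97M-V/def2-TZVP gives this step an electronic reaction energy of -17.7 kcal/mol. In free energy that makes -0.3 kcal/mol, too near zero to call uphill or downhill.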